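How high is the barrier of this step, when one saddle point can be quoted as so many different numbers?

Start with the drawing: `C/[CH:6]=[CH:4]/[CH:2]=[CH:8]/Cl.Fc1c(F)c(F)c(C[CH:7]=[O:5])c(F)c1F>>C[C@@H:6]1[CH:4]=[CH:2][C@H:8](Cl)[C@H:7](Cc2c(F)c(F)c(F)c(F)c2F)[O:5]1`. C6 carries the methyl group and C8 carries the chlorine. C7 is the aldehyde carbon, double-bonded to O5, and it carries a methylene group leading to the pentafluorophenyl ring. The new bonds C8-C7 and C6-O5 close a six-membered ring, and C2-C4 rises to a double bond, while C4-C6, C2-C8 and C7-O5 drop to single bonds. As drawn, from left to right, this step is a hetero-Diels-Alder reaction of a diene with a heterodienophile.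

The forecaster reasoned that an aldehyde with no acid or metal to activate it should be a poor dienophile. It reasoned that the chlorine would offset the methyl group. The forecaster expected a barrier above that of an all-carbon reaction with an activated partner. The forecaster reasoned that two pi bonds would be traded for two sigma bonds. It expected an aldehyde to release less energy than an all-carbon analogue. It thought the lost conjugation of the diene would hold the release down. The forecaster expected a downhill step all the same.

Before any energy, we need the convention: the level is ωB97M-V/def2-TZVP//B3LYP-D3(BJ)/def2-SVP in the gas phase, the energies are given in electronic energy and a barrier is counted from the separated molecules, unless something else is named. For this saddle point the calculation gives a barrier of 20.7 kcal/mol above the separated molecules, in electronic energy at ωB97M-V/def2-TZVP//B3LYP-D3(BJ)/def2-SVP in the gas phase. The blind forecast of 27.0 kcal/mol for the barrier in electronic energy above the separated molecules at ωB97M-V/def2-TZVP//B3LYP-D3(BJ)/def2-SVP in the gas phase proved 6.3 kcal/mol too high.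

Now walk through the kinds of energy, one at a time. The ladder opens with a barrier of 22.9 kcal/mol above the separated molecules, in electronic energy with zero-point energy at ωB97M-V/def2-TZVP//B3LYP-D3(BJ)/def2-SVP in the gas phase. Its next rung is a barrier of 21.9 kcal/mol above the separated molecules, in enthalpy at ωB97M-V/def2-TZVP//B3LYP-D3(BJ)/def2-SVP in the gas phase.

The free energy of activation is the free-energy difference between the saddle point and the separated molecules at a given temperature and standard state. The ladder continues with a barrier of 37.7 kcal/mol above the separated molecules, in free energy (harmonic, 1 atm) at ωB97M-V/def2-TZVP//B3LYP-D3(BJ)/def2-SVP in the gas phase. The treatment of the low modes yields a barrier of 38.3 kcal/mol above the separated molecules, in free energy (low modes after Grimme, 1 atm) at ωB97M-V/def2-TZVP//B3LYP-D3(BJ)/def2-SVP in the gas phase. The change of standard state completes the ladder, with a barrier of 35.8 kcal/mol above the separated molecules, in free energy (harmonic, 1 M) at ωB97M-V/def2-TZVP//B3LYP-D3(BJ)/def2-SVP in the gas phase and a barrier of 36.5 kcal/mol above the separated molecules, in free energy (low modes after Grimme, 1 M) at ωB97M-V/def2-TZVP//B3LYP-D3(BJ)/def2-SVP in the gas phase.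

Next, keep the geometries and change only the method: with the saddle point and the minima on both sides kept as optimised at B3LYP-D3(BJ)/def2-SVP, the barrier in electronic energy above the separated molecules in the gas phase comes to 14.2 kcal/mol at B3LYP-D3(BJ)/def2-SVP, 17.5 kcal/mol at M06-2X/6-31G(d), 21.5 kcal/mol at M06-2X/def2-TZVP, 17.5 kcal/mol at PBE0-D3(BJ)/def2-TZVP and 20.7 kcal/mol at ωB97M-V/def2-TZVP. Each shift can also be read on its own. Set against B3LYP-D3(BJ)/def2-SVP, M06-2X/6-31G(d)//B3LYP-D3(BJ)/def2-SVP raises the barrier, counted from the separated molecules, by 3.3 kcal/mol; both barriers are in electronic energy in the gas phase. In the same way, set against B3LYP-D3(BJ)/def2-SVP, M06-2X/def2-TZVP//B3LYP-D3(BJ)/def2-SVP raises the barrier, counted from the separated molecules, by 7.3 kcal/mol; both barriers are in electronic energy in the gas phase. Likewise, set against B3LYP-D3(BJ)/def2-SVP, PBE0-D3(BJ)/def2-TZVP//B3LYP-D3(BJ)/def2-SVP raises the barrier, counted from the separated molecules, by 3.3 kcal/mol; both barriers are in electronic energy in the gas phase.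

Finally, look at where the step leads, the product `C[C@@H]1C=C[C@H](Cl)[C@H](Cc2c(F)c(F)c(F)c(F)c2F)O1`. The path closes on a reaction energy that comes to -20.5 kcal/mol between the minima at the two ends of the path, in electronic energy at ωB97M-V/def2-TZVP//B3LYP-D3(BJ)/def2-SVP in the gas phase. The geometry's own method reports a reaction energy that comes to -16.6 kcal/mol between the minima at the two ends of the path, in electronic energy at B3LYP-D3(BJ)/def2-SVP in the gas phase. The step also has a reaction energy that comes to -30.3 kcal/mol between the separate, relaxed molecules of the two sides, in electronic energy at ωB97M-V/def2-TZVP//B3LYP-D3(BJ)/def2-SVP in the gas phase. The blind forecast of -17.0 kcal/mol for the reaction energy in electronic energy between the separate, relaxed molecules of the two sides at ωB97M-V/def2-TZVP//B3LYP-D3(BJ)/def2-SVP in the gas phase proved 13.3 kcal/mol too high.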